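`CC(C)/[CH:9]=[CH:1]\[CH:2](C)C`

An isopropyl group sits on C9, one end of the double bond. The other end, C1, is bonded to C2, a saturated carbon that carries two methyl groups and the hydrogen H2. With labels on the reacting atoms, the reaction is written `CC(C)/[CH:9]=[CH:1]\[CH:2](C)C>>CC(C)[CH:9]1[CH2:1][C:2]1(C)C`. In the product C1 carries the former H2, C9 keeps the isopropyl group, C2 keeps both methyl groups, and these three carbons make up a three-membered ring. C1-H2 forms and C2-H2 breaks, so H2 moves from C2 to C1. C2-C9 forms and closes the ring, while C9-C1 drops to a single bond.

The forecaster reasoned that the hydrogen shift would be the demanding part of the step. It reasoned that H2 would have to leave a strong bond on C2 at the cost of the double bond. It expected C2 to reach C9 only once H2 had largely moved. The forecaster inferred that C1-H2 would change before C2-C9. It pictured a path in two stages through a single transition state. The forecaster judged the step to cost energy overall and expected a late transition state. It reasoned that this and the shift of H2, which it mistakenly took to cross a nonbonded gap although C2 and C1 are directly bonded, should set the height of the barrier.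

What follows is electronic energy at B3LYP-D3(BJ)/def2-SVP in the gas phase wherever nothing else is named, with each barrier counted from the minimum at the reactant end of the path. By bond order is meant the Wiberg bond order in the IAO basis, by charge the IAO charge. The atoms to watch are C2, C9 and H2. 1% into the stretch of the path in which the bonds change, the electronic energy at B3LYP-D3(BJ)/def2-SVP in the gas phase stands at 68.9 kcal/mol above the minimum at the reactant end of the path; C1-H2 is 2.10 Å long (bond order 0.02), C2-C9 is 2.17 Å long (0.13), C2-H2 is 1.10 Å long (0.92).

Where on the path does the transition state lie? The transition state comes at 23% of the stretch of the path in which the bonds change. The blind forecast that the transition state would be late does not hold: judged by how far the bond changes have come at the transition state, 20% on average (under 40% early, over 60% late), the transition state is early; the per cent of the stretch says where it lies on the way, which is another measure.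

How high is the saddle point? The calculation gives a barrier of 81.6 kcal/mol in electronic energy above the minimum at the reactant end of the path at ωB97M-V/def2-TZVP//B3LYP-D3(BJ)/def2-SVP in the gas phase. Beside it stands a barrier of 86.1 kcal/mol in electronic energy above the minimum at the reactant end of the path at B3LYP-D3(BJ)/def2-SVP in the gas phase. The blind forecast of 72.0 kcal/mol for the barrier in electronic energy above the minimum at the reactant end of the path at B3LYP-D3(BJ)/def2-SVP in the gas phase came out 14.1 kcal/mol too low.

In what order do C2-C9 and C1-H2 change? The blind forecast that C1-H2 would change before C2-C9 along the path does not hold: along the path C1-H2 lags behind C2-C9. C2-C9 is half changed at 22% of the stretch of the path in which the bonds change. C1-H2 is half changed at 88% of that stretch. For the bond that H2 leaves, along the path C2-H2 lags behind C2-C9. Next, the shape of the path: the blind forecast that the path would run in two stages holds: the path runs in two stages through a single transition state, with no minimum between them.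

Next in view are C1-H2 and C2-H2. 97% into the stretch of the path in which the bonds change, the electronic energy at B3LYP-D3(BJ)/def2-SVP in the gas phase stands at 60.8 kcal/mol above the minimum at the reactant end of the path; C1-H2 is 1.15 Å long (bond order 0.80), C2-C9 is 1.49 Å long (1.00), C2-H2 is 1.57 Å long (0.14). The point at 97% of that stretch is not the path's end: its energy stands 60.8 kcal/mol above the minimum at the product end of the path. The step has a reaction energy in electronic energy between the minima at the two ends of the path at B3LYP-D3(BJ)/def2-SVP in the gas phase that comes to 0.0 kcal/mol.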